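`C#[C:5][CH:8](C)[OH:3].N=[C:9]=[NH:2]`

Let us start with the alcohol on the left of the board. Its carbon C8 carries a methyl group, a hydrogen, the hydroxyl oxygen O3 with its hydrogen H3, and, through C5, an ethynyl group. In the other molecule the central carbon C9 stands between two nitrogens, and N2 is one of them. Here is the step as drawn: `C#[C:5][CH:8](C)[OH:3].N=[C:9]=[NH:2]>>C[CH:8]=[O:3].[H]/N=[C:9](\[C:5]#C)[NH2:2]`.

Reading across the arrow, we see that C9-C5 forms and N2-H3 forms, while C8-C5 breaks and O3-H3 breaks. C8-O3 rises to a double bond, and C9-N2 drops to a single bond. The ethynyl group passes from C8 to C9, and H3 passes from O3 to N2, all in the same step. At the saddle point the reacting atoms form a ring of six atoms.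

The saddle point and the minima on both sides were optimised at B3LYP-D3(BJ)/def2-SVP, and every other level is a single point on those geometries. Two questions are open for us. What does each change of level do to the barrier of this one step, and what is the barrier at each level? Barriers are counted from the separated molecules; unless something else is named they are given in electronic energy, in the gas phase, at B3LYP-D3(BJ)/def2-SVP.

We take the dispersion term first, since its name is the one thing separating the first two levels. In the calculation, at B3LYP-D3(BJ)/def2-SVP, in electronic energy, the D3(BJ) dispersion term lowers the barrier, counted from the separated molecules, by 6.0 kcal/mol. Next we take a level that differs in both functional and basis set. As computed, going from B3LYP-D3(BJ)/def2-SVP to ωB97M-V/def2-TZVP//B3LYP-D3(BJ)/def2-SVP, in electronic energy in the gas phase, raises the barrier, counted from the separated molecules, by 12.2 kcal/mol.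

Now we can write the barriers themselves on the board, in that same order of levels. The calculation has it this way for our saddle point: keeping the structures of the saddle point and of the minima on both sides as B3LYP-D3(BJ)/def2-SVP gave them, the barrier in electronic energy above the separated molecules in the gas phase is 37.2 kcal/mol at B3LYP-D3(BJ)/def2-SVP, 43.1 kcal/mol at B3LYP/def2-SVP and 49.4 kcal/mol at ωB97M-V/def2-TZVP.

We turn to the reaction energies, again level by level. The step as drawn has a reaction energy in electronic energy between the separate, relaxed molecules of the two sides at B3LYP-D3(BJ)/def2-SVP in the gas phase that comes to -11.0 kcal/mol. Beside that entry we write a reaction energy in electronic energy between the separate, relaxed molecules of the two sides at B3LYP/def2-SVP//B3LYP-D3(BJ)/def2-SVP in the gas phase that comes to -11.1 kcal/mol. The third entry on the board is a reaction energy in electronic energy between the separate, relaxed molecules of the two sides at ωB97M-V/def2-TZVP//B3LYP-D3(BJ)/def2-SVP in the gas phase that comes to -8.8 kcal/mol.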